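`C[C:4]#[N+:3][CH2-:9].c1cncc([C:6]#[CH:8])c1>>C[C:4]1=[N:3][CH2:9][C:6](c2cccnc2)=[CH:8]1`

`C[C:4]#[N+:3][CH2-:9].O=[N+]([O-])c1ccc([C:6]#[CH:8])cc1>>C[C:4]1=[N:3][CH2:9][C:6](c2ccc([N+](=O)[O-])cc2)=[CH:8]1`

Read from left to right, both reactions drawn here are of one class: each is a 1,3-dipolar cycloaddition of a nitrile ylide to an alkyne.

Same in both: the nitrile ylide `[CH2-:9][N+:3]#[C:4]C`, with a methyl group on C4, C4 triple-bonded to N3, and N3 joined to the methylene end C9. As drawn, N3 carries the positive formal charge and C9 the negative one. The other partner is a terminal alkyne each time, with the hydrogen on C8 and an aryl group on C6.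

Two bonds form, the same pair in both members: C4-C8 joins the methyl-bearing end of the ylide to the hydrogen-bearing alkyne carbon, and C9-C6 joins the methylene end to the aryl-bearing alkyne carbon. No bond is drawn as breaking. C8-C6 is a triple bond in the alkyne and a double bond in the product.

The changed group is the aryl group on C6. In the 3-pyridyl member, the alkyne `[CH:8]#[C:6]c1cccnc1` has a pyridine ring on C6, attached through the ring carbon meta to the ring nitrogen. In the 4-nitrophenyl member, the alkyne `[CH:8]#[C:6]c1ccc([N+](=O)[O-])cc1` has a benzene ring on C6, with a nitro group para to the point of attachment. Either way, the group sits directly on an atom of the new bond C9-C6 and next to C8.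

Each product has a five-membered ring of C4, N3, C9, C6 and C8: `C[C:4]1=[N:3][CH2:9][C:6](c2cccnc2)=[CH:8]1` for the 3-pyridyl member, `C[C:4]1=[N:3][CH2:9][C:6](c2ccc([N+](=O)[O-])cc2)=[CH:8]1` for the 4-nitrophenyl member. In that ring, C4 is double-bonded to N3 and keeps its methyl group, C9 is a methylene carbon, and C6 keeps the changed group.

For either member a barrier is the height above the separated molecules; the energies at both levels rest on the geometries optimised at B3LYP-D3(BJ)/def2-SVP; no lower barrier is named where the two lie within 1.0 kcal/mol; all barriers here are electronic energies in the gas phase.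

The 3-pyridyl member comes to a barrier of 7.3 kcal/mol at M06-2X/def2-TZVP, the 4-nitrophenyl member to one of 5.2 kcal/mol: the two lie 2.1 kcal/mol apart, and the 4-nitrophenyl member has the lower barrier.

At ωB97M-V/def2-TZVP the calculation gives 7.4 kcal/mol for the 3-pyridyl member and 5.8 kcal/mol for the 4-nitrophenyl member; the 4-nitrophenyl member's is the lower by 1.6 kcal/mol.

Going from M06-2X/def2-TZVP to ωB97M-V/def2-TZVP, the barrier of the 3-pyridyl member moves by +0.1 kcal/mol, that of the 4-nitrophenyl member by +0.6 kcal/mol; the gap between the two, counted as the 4-nitrophenyl member's barrier less the 3-pyridyl member's, changes from -2.1 kcal/mol to -1.6 kcal/mol, by 0.5 kcal/mol.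

Taking the counted pairs of the class together, 218 pairs of 239 reactions, a barrier's move has a median size of 0.4 kcal/mol, a gap's move one of 0.2 kcal/mol, and eight of ten gaps move by no more than 0.3 kcal/mol; among the 131 pairs with a called gap at M06-2X/def2-TZVP the order is the same at ωB97M-V/def2-TZVP for 126, the other way round for none and too close to call for 5; the count takes in this pair too.

Where a further pair of the class comes in, the estimate of the gap at ωB97M-V/def2-TZVP is the gap at M06-2X/def2-TZVP, to within 0.3 kcal/mol in eight cases of ten; a single barrier is another matter: its median move, 0.4 kcal/mol, is at least twice the gap's, 0.2 kcal/mol; how true either level is lies outside these numbers.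

This pair's gap moves by 0.5 kcal/mol, beyond the allowance of 0.3 kcal/mol; the order of the two holds, with the 4-nitrophenyl member the lower at M06-2X/def2-TZVP as at ωB97M-V/def2-TZVP.

How often such an estimate holds was counted on some computed cases of the class; for further cases it may hold less often.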